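In `[cH:4]1[cH:5]n(nc1C)-c1ncc(c2c(C(C(=O)N3CCN([C@@H](C3)C)C(=O)c3ccccc3)=O)c[nH]c21)OC.[CH3:9]>>C1N(C(C(c2c3c([nH]c2)c(ncc3OC)N2[C@@H:5]([CH3:9])[CH:4]C(=N2)C)=O)=O)CCN(C(c2ccccc2)=O)[C@@H]1C`, the one bond to be made is C5-C9, and the count of bonds to be broken is zero. The change drawn is an addition of a small carbon radical to a ring carbon of a five-membered aromatic ring. That ring holds two nitrogens and three carbons. C5 carries a hydrogen and is bonded to C4 and to the ring nitrogen that bears the fused bicyclic system. C4 also carries a hydrogen, and its other ring neighbour bears a methyl group. In the product, C5 is a saturated carbon bonded to that nitrogen, to its hydrogen, to C4 and to C9. The drawing of the product places the unpaired electron on C4, and C5-C4 falls to a single bond. Two questions of geometry arise from these structures. How far apart are C5 and C9 in the transition structure, and how far has the ring bond changed there?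

The optimised transition state has C5-C9 at 2.21 Å in the transition structure, against C5-C9 measuring 1.53 Å in the path's last minimum. The ring bond offers a further measure, with C5-C4 measuring 1.37 Å at the start of the path, C5-C4 measuring 1.40 Å in the transition state and C5-C4 measuring 1.49 Å at the end of the path.

The remaining questions concern energy. Both geometries and energies were obtained with OrbMol v2, which is a neural network potential. From here on, the scale is gas-phase electronic energy, from the separate molecules. How high is the climb between the methyl radical with the substrate and this transition state? The calculation arrives at a barrier that comes to 7.0 kcal/mol. Where does the step finish? The balance of the step is a reaction energy of -23.5 kcal/mol between the isolated, relaxed molecules of the two sides. The path was followed from one starting conformer. The potential was trained to match ωB97M-V/def2-TZVPD. One shift fitted to DFT on related steps raised the energy of the separated reactants by four tenths of a kcal/mol.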